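`C[C:3](C)=[CH2:4].CC(C)[CH:7](N)[OH:8]`

Student: When somebody quotes a barrier for this hydrogen transfer, how high is it, and at which level?

Tutor: Start with the ring of atoms in which the bonds change. At the saddle point the reacting atoms form a ring of six: C3, C4, H8, O8, C7 and H7. You can read the ring off the two partners. One is the alkene `C[C:3](C)=[CH2:4]`, where C3 carries two methyl groups and C4 is the methylene end. The other is `CC(C)[CH:7](N)[OH:8]`, in which C7 holds an isopropyl group, an amino group, the hydrogen H7 and the hydroxyl oxygen O8, and O8 holds H8.

Now follow the hydrogens. C7-H7 breaks and C3-H7 forms. O8-H8 breaks and C4-H8 forms. Two bonds break and two bonds form. Inside the ring, C7-O8 rises to a double bond, and C3-C4 drops to a single bond. What leaves the ring is the alkane `CC(C)C` and the amide `CC(C)C(N)=O`.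

That is all the drawing tells you. It leaves your question open: how high is the saddle point above the two separated molecules, and how does the answer depend on the level that is named with it? To speak of energies we need a convention: the level is B3LYP-D3(BJ)/def2-SVP in the gas phase and the energies are given in electronic energy, unless something else is named; a barrier is counted from the separated molecules. The saddle point and the minima on both sides were optimised at that level, and every other level is a single point on those structures.

At the geometry's own level the calculation finds a barrier in electronic energy above the separated molecules at B3LYP-D3(BJ)/def2-SVP in the gas phase that comes to 24.9 kcal/mol. For the step as a whole it finds a reaction energy in electronic energy between the separate, relaxed molecules of the two sides at B3LYP-D3(BJ)/def2-SVP in the gas phase that comes to -32.5 kcal/mol.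

Now turn to the second level in the set. A single point on the same structures has a barrier in electronic energy above the separated molecules at B3LYP/def2-SVP//B3LYP-D3(BJ)/def2-SVP in the gas phase that comes to 32.2 kcal/mol. Seen from the other side, at B3LYP-D3(BJ)/def2-SVP, in electronic energy, the D3(BJ) dispersion term lowers the barrier, counted from the separated molecules, by 7.4 kcal/mol. The products then lie at a reaction energy in electronic energy between the separate, relaxed molecules of the two sides at B3LYP/def2-SVP//B3LYP-D3(BJ)/def2-SVP in the gas phase that comes to -32.8 kcal/mol.

The remaining level differs in both its functional and its basis set. Here the computed value is a barrier in electronic energy above the separated molecules at ωB97M-V/def2-TZVP//B3LYP-D3(BJ)/def2-SVP in the gas phase that comes to 35.1 kcal/mol. Beside it stands a reaction energy in electronic energy between the separate, relaxed molecules of the two sides at ωB97M-V/def2-TZVP//B3LYP-D3(BJ)/def2-SVP in the gas phase that comes to -29.7 kcal/mol. Against the geometry's own level, in electronic energy in the gas phase, the change from B3LYP-D3(BJ)/def2-SVP to ωB97M-V/def2-TZVP//B3LYP-D3(BJ)/def2-SVP raises the barrier, counted from the separated molecules, by 10.2 kcal/mol.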